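In `COc1cccc([C@@:3]2(C)[CH2:6][C:8](=O)[N:9]2C)c1>>COc1cccc([C:3](C)=[CH2:6])c1.C[N:9]=[C:8]=O` two bonds have to break, C6-C8 and C3-N9. The reactant `COc1cccc([C@@:3]2(C)[CH2:6][C:8](=O)[N:9]2C)c1` holds a four-membered ring. In this ring C3 carries a methyl group and the methoxy-substituted benzene ring, C6 is a methylene carbon, C8 is the carbonyl carbon and N9 carries a methyl group. C3 and C6 stay joined, and C6-C3 rises to a double bond. N9 and C8 stay joined, and N9-C8 rises to a double bond. The step drawn here, read from left to right, is a [2+2] cycloreversion of a beta-lactam to an alkene and an isocyanate.

How high is the climb to the saddle point between these structures? From which point is it counted, and how far does the number move when the level of theory or the surrounding medium is changed? Throughout, the level is ωB97M-V/def2-TZVP//B3LYP-D3(BJ)/def2-SVP in the gas phase, the energies are given in electronic energy and a barrier is counted from the reactant at its lowest located minimum, unless something else is named. For this saddle point the calculation gives a barrier of 51.9 kcal/mol at ωB97M-V/def2-TZVP//B3LYP-D3(BJ)/def2-SVP in the gas phase, in electronic energy, above the reactant at its lowest located minimum.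

The reactant is a single molecule, and its lowest minimum is the zero just used. The path through the saddle point also has a minimum at its reactant end, a starting point of its own. From there the count comes to a barrier of 51.5 kcal/mol at ωB97M-V/def2-TZVP//B3LYP-D3(BJ)/def2-SVP in the gas phase, in electronic energy, above the minimum at the reactant end of the path.

Now the level of theory, with the structures held in place. In the calculation, keeping the structures of the saddle point and of the minima on both sides as B3LYP-D3(BJ)/def2-SVP gave them, the barrier in electronic energy above the reactant at its lowest located minimum in the gas phase is 46.2 kcal/mol at B3LYP-D3(BJ)/def2-SVP, 42.6 kcal/mol at B3LYP/6-31G(d), 43.6 kcal/mol at B3LYP-D3(BJ)/6-31G(d), 52.7 kcal/mol at M06-2X/6-31G(d) and 51.9 kcal/mol at ωB97M-V/def2-TZVP. Each of these can be set against the level of the geometry itself. As a first comparison, from B3LYP-D3(BJ)/def2-SVP to B3LYP/6-31G(d)//B3LYP-D3(BJ)/def2-SVP the barrier, counted from the reactant at its lowest located minimum, falls by 3.6 kcal/mol; both barriers are in electronic energy in the gas phase. A second comparison of this kind runs as follows: from B3LYP-D3(BJ)/def2-SVP to B3LYP-D3(BJ)/6-31G(d)//B3LYP-D3(BJ)/def2-SVP the barrier, counted from the reactant at its lowest located minimum, falls by 2.6 kcal/mol; both barriers are in electronic energy in the gas phase. The third concerns another functional: from B3LYP-D3(BJ)/def2-SVP to M06-2X/6-31G(d)//B3LYP-D3(BJ)/def2-SVP the barrier, counted from the reactant at its lowest located minimum, rises by 6.5 kcal/mol; both barriers are in electronic energy in the gas phase.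

Last comes the surrounding medium, with two continuum models for each of two solvents. For the first solvent, going from the gas phase to a conductor-like polarizable continuum model of acetonitrile at B3LYP-D3(BJ)/def2-SVP, in electronic energy, lowers the barrier, counted from the reactant at its lowest located minimum, by 2.7 kcal/mol, and going from the gas phase to the SMD (solvation model based on density) continuum model of acetonitrile at B3LYP-D3(BJ)/def2-SVP, in electronic energy, lowers the barrier, counted from the reactant at its lowest located minimum, by 2.5 kcal/mol. For the second solvent, going from the gas phase to a conductor-like polarizable continuum model of toluene at B3LYP-D3(BJ)/def2-SVP, in electronic energy, lowers the barrier, counted from the reactant at its lowest located minimum, by 1.3 kcal/mol, and going from the gas phase to the SMD (solvation model based on density) continuum model of toluene at B3LYP-D3(BJ)/def2-SVP, in electronic energy, moves the barrier, counted from the reactant at its lowest located minimum, by 0.6 kcal/mol: the two values count as about the same.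

Where does the step lead? The path ends at the alkene `C=C(C)c1cccc(OC)c1` and the isocyanate `CN=C=O`. The step has a reaction energy of 10.7 kcal/mol at B3LYP-D3(BJ)/def2-SVP in the gas phase, in electronic energy, between the minima at the two ends of the path. It also has a reaction energy of 13.2 kcal/mol at ωB97M-V/def2-TZVP//B3LYP-D3(BJ)/def2-SVP in the gas phase, in electronic energy, between the minima at the two ends of the path.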